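The bonds to make and break are read off the labels of this step, `[H]/N=[CH:7]\[NH:2]C/[CH:8]=[N:9]/[H]>>[H]/N=[CH:7]\[NH:9][C@H:8]1C[NH:2]1`: N2-C8 and C7-N9 form, and N2-C7 breaks. The steps of its class are taken from two public data sets and computed anew: those in which the same pattern of bonds between the same elements forms, breaks and changes in order.

The reactant is an open chain with no ring and no formal charge. At one end stands an amidine unit. C7 bears one hydrogen, a double bond to an unlabelled nitrogen that carries its own hydrogen, and a single bond to N2. N2 bears one hydrogen and is joined to a methylene group, and that methylene group is joined to C8. At the other end stands an imine. C8 bears one hydrogen and a double bond to N9, and N9 bears one hydrogen. All the reacting atoms therefore lie in one molecule, and no second partner takes part.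

C8-N9 drops to a single bond in the same step. At the saddle point the reacting atoms N2, C7, N9 and C8 form a ring of four atoms.

The product is an aziridine: its new three-membered ring consists of N2, C8 and the methylene carbon. N2 now bears only its hydrogen and the two ring carbons. C8 bears one hydrogen and N9 outside the ring, and it is drawn as a stereocentre with one defined configuration. N9 bears one hydrogen and now links C8 to C7. The double bond from C7 to the unlabelled nitrogen stands on both sides of the reaction as drawn.

On geometries from B3LYP-D3(BJ)/def2-SVP throughout: electronic energies in the gas phase, with barriers from the minimum at the reactant end of the path. Between B3LYP/def2-SVP and B3LYP-D3(BJ)/def2-SVP this step's barrier moves by -0.8 kcal/mol: from 78.5 kcal/mol to 77.7 kcal/mol. Among the 101 steps of its class computed alike the median move is -0.6 kcal/mol; between -1.7 kcal/mol and +0.2 kcal/mol lie eight of ten: this step lies inside that span. For a next step of this class computed alike: add the class's median to the barrier at B3LYP/def2-SVP and allow for 1.1 kcal/mol: in eight of ten or more of these steps the sum lay that near the barrier at B3LYP-D3(BJ)/def2-SVP. For this step too the sum came within the allowance: 77.9 kcal/mol, 0.2 kcal/mol from its barrier at B3LYP-D3(BJ)/def2-SVP; without the median added the miss is 0.8 kcal/mol; this step is itself among the 101 steps counted.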